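I start with the groups in `C/[CH:1]=[CH:9]/[CH:6]=[CH:7]/Cl.c1coc(C[CH:3]=[O:2])c1>>C[C@H:1]1[CH:9]=[CH:6][C@@H:7](Cl)[O:2][C@@H:3]1Cc1ccco1`. The chain on the left carries a methyl group on C1 and a chlorine on C7, the two ends of its pair of double bonds. The aldehyde carbon C3 carries a methylene that leads to the furan ring, and O2 is the aldehyde oxygen. Two bonds form, C1-C3 and C7-O2, and the product has a six-membered ring of C1, C9, C6, C7, O2 and C3. C9-C6 rises to a double bond, while C1-C9, C6-C7 and C3-O2 each drop to a single bond. As drawn, from left to right, this step is a hetero-Diels-Alder reaction of a diene with a heterodienophile.

At the saddle point the reacting atoms form a ring of six atoms, and the shape is exo. That saddle point and the minima on both sides were optimised at B3LYP-D3(BJ)/def2-SVP, and every other level here is a single point on those optimised structures. How high is the barrier to this ring closure, and how far does the number differ from level to level? What does the reaction energy come to at each level? The level is B3LYP-D3(BJ)/def2-SVP in the gas phase, the energies are given in electronic energy and a barrier is counted from the separated molecules, unless something else is named.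

For the two molecules to reach the saddle point, the calculation finds a barrier that comes to 19.0 kcal/mol in electronic energy above the separated molecules at B3LYP-D3(BJ)/def2-SVP in the gas phase. I take the single points one functional after another, and within a functional one basis set after another. The first single point gives a barrier that comes to 30.5 kcal/mol in electronic energy above the separated molecules at B3LYP/def2-SVP//B3LYP-D3(BJ)/def2-SVP in the gas phase. The second has a barrier that comes to 18.3 kcal/mol in electronic energy above the separated molecules at B3LYP-D3(BJ)/6-31G(d)//B3LYP-D3(BJ)/def2-SVP in the gas phase. The third comes out with a barrier that comes to 21.2 kcal/mol in electronic energy above the separated molecules at M06-2X/6-31G(d)//B3LYP-D3(BJ)/def2-SVP in the gas phase. The fourth has a barrier that comes to 24.8 kcal/mol in electronic energy above the separated molecules at M06-2X/def2-TZVP//B3LYP-D3(BJ)/def2-SVP in the gas phase. The fifth gives a barrier that comes to 22.5 kcal/mol in electronic energy above the separated molecules at ωB97X-D/def2-SVP//B3LYP-D3(BJ)/def2-SVP in the gas phase.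

Now the reaction energies, in the same order. The optimised structures have a reaction energy that comes to -31.6 kcal/mol in electronic energy between the separate, relaxed molecules of the two sides at B3LYP-D3(BJ)/def2-SVP in the gas phase. The first single point has a reaction energy that comes to -22.1 kcal/mol in electronic energy between the separate, relaxed molecules of the two sides at B3LYP/def2-SVP//B3LYP-D3(BJ)/def2-SVP in the gas phase, and the second has a reaction energy that comes to -32.2 kcal/mol in electronic energy between the separate, relaxed molecules of the two sides at B3LYP-D3(BJ)/6-31G(d)//B3LYP-D3(BJ)/def2-SVP in the gas phase. The third has a reaction energy that comes to -37.9 kcal/mol in electronic energy between the separate, relaxed molecules of the two sides at M06-2X/6-31G(d)//B3LYP-D3(BJ)/def2-SVP in the gas phase, and the fourth has a reaction energy that comes to -31.9 kcal/mol in electronic energy between the separate, relaxed molecules of the two sides at M06-2X/def2-TZVP//B3LYP-D3(BJ)/def2-SVP in the gas phase. The fifth gives a reaction energy that comes to -36.8 kcal/mol in electronic energy between the separate, relaxed molecules of the two sides at ωB97X-D/def2-SVP//B3LYP-D3(BJ)/def2-SVP in the gas phase.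

Next I set each barrier beside the one from the level of the optimisation. For the first single point, at B3LYP-D3(BJ)/def2-SVP, in electronic energy, the D3(BJ) dispersion term lowers the barrier, counted from the separated molecules, by 11.5 kcal/mol. For the second, from B3LYP-D3(BJ)/def2-SVP to B3LYP-D3(BJ)/6-31G(d)//B3LYP-D3(BJ)/def2-SVP the barrier, counted from the separated molecules, moves by 0.7 kcal/mol: the two values count as about the same; both barriers are in electronic energy in the gas phase. For the third, from B3LYP-D3(BJ)/def2-SVP to M06-2X/6-31G(d)//B3LYP-D3(BJ)/def2-SVP the barrier, counted from the separated molecules, rises by 2.2 kcal/mol; both barriers are in electronic energy in the gas phase. For the fourth, from B3LYP-D3(BJ)/def2-SVP to M06-2X/def2-TZVP//B3LYP-D3(BJ)/def2-SVP the barrier, counted from the separated molecules, rises by 5.8 kcal/mol; both barriers are in electronic energy in the gas phase. And for the fifth, from B3LYP-D3(BJ)/def2-SVP to ωB97X-D/def2-SVP//B3LYP-D3(BJ)/def2-SVP the barrier, counted from the separated molecules, rises by 3.5 kcal/mol; both barriers are in electronic energy in the gas phase.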